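The forecaster could see the drawn structures, the list of bonds that change, and nothing that a computer had produced: no length, no energy, no picture of the saddle point. The starting material is `O=C1C[C:8]2([CH2:7][O:6]2)[CH2:3]1`, a four-membered ring ketone that shares one carbon, C8, with an epoxide made of C8, O6 and C7. The product is `O=C1C[C-:8]=[O+:6][CH2:7][CH2:3]1`, a six-membered ring in which C8 has only two neighbours and carries a formal negative charge next to a formally positive O6. Getting there means that C3-C8 breaks, C8-C7 breaks and C3-C7 forms. The methylene C7 leaves C8 and ends up on C3, with O6 still attached to both C7 and C8.

The forecaster reasoned that trading two bonds for one is costly and that a divalent carbon is a high-energy thing to make. It thought that the oxygen lone pair next to C8 and the opening of two small rings would pay back part of that cost. The step was still expected to run strongly uphill, so the transition state should look like the product and lie late. The forecaster expected C3-C8 to be essentially cut by then, because it thought that loosening the ketone ring would let C7 swing across. C8-C7 was expected to trail somewhat and to be only partly broken while C7 bridges C8 and C3. The barrier was guessed to sit above that of ordinary pericyclic shifts.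

Now to the calculated path. The path has a single stage, and its saddle point has a single imaginary frequency of 638i cm-1. The reacting atoms C3, C7 and C8 form a ring of three atoms there. Take the cyclobutanone bond as the starting question. The optimised structures show C3-C8 measuring 1.54 Å at the reactant end of the path and C3-C8 measuring 1.90 Å at the transition state. The forecast of 2.25 Å for C3-C8 is 0.35 Å longer than the calculated value. The epoxide carbon-carbon bond comes next, with C8-C7 measuring 1.46 Å at the reactant end of the path and C8-C7 measuring 1.80 Å at the transition state. On this distance, the forecast of 2.05 Å for C8-C7 is 0.25 Å longer than the calculated value. The new bond completes the triangle, with C3-C7 measuring 1.95 Å against C3-C7 measuring 1.52 Å at the product end of the path.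

How far has each bond come at that point? A word on terms: by bond order is meant the Wiberg bond order in the IAO basis, by charge the IAO charge, at B3LYP-D3(BJ)/def2-SVP. In the calculation, C3-C8 has made 52% of its change in bond order at the transition state and C8-C7 has made 54% of its change in bond order. For the new bond, C3-C7 has made 45% of its change in bond order, and on average the three forming and breaking bonds stand at 50% of their change in bond order. As to where the saddle point lies along the path, the blind forecast that the transition state would be late does not hold: the transition state is central.

That leaves the energies, and a convention is needed: what follows is electronic energy at ωB97M-V/def2-TZVP on geometries from B3LYP-D3(BJ)/def2-SVP in the gas phase wherever nothing else is named, with each barrier counted from the minimum at the reactant end of the path. The ring-expanded product comes with a reaction energy in electronic energy between the minima at the two ends of the path at ωB97M-V/def2-TZVP//B3LYP-D3(BJ)/def2-SVP in the gas phase that comes to 18.8 kcal/mol. The climb to the saddle point is a barrier in electronic energy above the minimum at the reactant end of the path at ωB97M-V/def2-TZVP//B3LYP-D3(BJ)/def2-SVP in the gas phase that comes to 91.8 kcal/mol. The blind forecast of 44.0 kcal/mol for the barrier in electronic energy above the minimum at the reactant end of the path at ωB97M-V/def2-TZVP//B3LYP-D3(BJ)/def2-SVP in the gas phase lies 47.8 kcal/mol under the calculated value.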